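The cyclopropyl member is drawn as `CC[C@@:7]1(C2CC2)[CH2:9][C:6](=O)[O:4]1>>CC[C:7](C1CC1)=[CH2:9].O=[C:6]=[O:4]`, and the 3-cyanophenyl member as `CC[C@@:7]1(c2cccc(C#N)c2)[CH2:9][C:6](=O)[O:4]1>>CC[C:7](c1cccc(C#N)c1)=[CH2:9].O=[C:6]=[O:4]`.

Read from left to right, both reactions drawn here are of one class: each is a loss of carbon dioxide from a beta-lactone ([2+2] cycloreversion to an alkene).

The single change between the two structures is the group on C7: a cyclopropyl group in the cyclopropyl member, a 3-cyanophenyl group in the 3-cyanophenyl member. Everything else is drawn alike. Each reactant is a beta-lactone, a four-membered ring of three carbons and one oxygen. Going round that ring, C7 is bonded to C9, a methylene carbon; C9 to C6, the carbonyl carbon; C6 to O4; and O4 back to C7. C7 is a quaternary carbon and a stereocentre, and it also carries an ethyl group. In both reactions two bonds break, C9-C6 and C7-O4, and no bond is drawn between atoms that were unconnected in the reactant. C9-C7 rises to a double bond, and O4-C6 rises to a double bond. The changed group sits directly on C7, an atom that loses its bond to oxygen, and its own bond to C7 stays intact in the product. In the 3-cyanophenyl member, the cyano group stands on the benzene ring, meta to the carbon bonded to C7 and away from the reacting atoms. Each reaction gives two products: carbon dioxide, made up of C6, O4 and the carbonyl oxygen, and an alkene with a methylene end at C9 and, at C7, the ethyl group and the changed group.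

The numbers compared are barriers at B3LYP-D3(BJ)/def2-SVP in the gas phase; both members' barriers are counted from the reactant at its lowest located minimum; at 1.0 kcal/mol or less a gap counts as too close to call; no structure is optimised anew for the other kind of energy: geometries and harmonic frequencies are those of B3LYP-D3(BJ)/def2-SVP; the free energies are for 298.15 K, each molecule taken as an ideal gas at 1 atm.

The cyclopropyl member comes to a barrier of 31.4 kcal/mol in electronic energy, the 3-cyanophenyl member to one of 33.9 kcal/mol, a gap of 2.5 kcal/mol with the cyclopropyl member as the lower.

In free energy the calculation gives 28.1 kcal/mol for the cyclopropyl member and 31.0 kcal/mol for the 3-cyanophenyl member, a gap of 2.9 kcal/mol with the cyclopropyl member as the lower.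

Going from electronic energy to free energy, the barrier of the cyclopropyl member moves by -3.3 kcal/mol, that of the 3-cyanophenyl member by -2.9 kcal/mol; the gap between the two, counted as the 3-cyanophenyl member's barrier less the cyclopropyl member's, changes from +2.5 kcal/mol to +2.9 kcal/mol, by 0.4 kcal/mol.

Over 196 counted pairs, made of 106 reactions of this class, a single barrier moves by a median of 3.1 kcal/mol, the gap of a pair by a median of 0.3 kcal/mol, signs left aside; eight of ten gaps stay within 0.7 kcal/mol; 151 of the pairs have a gap that is called in electronic energy: in free energy the order is kept in 142 of these, turned round in none and too close to call in 9; this pair is one of those counted.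

With a further pair of the class in view, the gap in electronic energy carries over to free energy as it is, within 0.7 kcal/mol in eight cases of ten; the barriers themselves move at least twice as far: 3.1 kcal/mol in the median against 0.3 kcal/mol; these numbers are on the change of the kind of energy alone, not on how true the harmonic treatment is.

With 0.4 kcal/mol, the move of this pair's gap lies within the allowance of 0.7 kcal/mol; the cyclopropyl member has the lower barrier in electronic energy and in free energy alike: the order holds.

How often such an estimate holds was counted on some computed cases of the class; for further cases it may hold less often.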